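In `C/[CH:4]=[N+:2](/C)[O-:5]` the carbon C4 carries a methyl group and a hydrogen, N2 carries a methyl group and a formal positive charge, and O5 carries a formal negative charge. In `C[C:3](C)=[CH:9]CC#N` the alkene carbon C3 carries two methyl groups, while C9 carries a hydrogen and a cyanomethyl group. The step as drawn is `C/[CH:4]=[N+:2](/C)[O-:5].C[C:3](C)=[CH:9]CC#N>>C[C@H:4]1[N:2](C)[O:5][C:3](C)(C)[C@@H:9]1CC#N`. As drawn, from left to right, this step is a 1,3-dipolar cycloaddition of a nitrone to an alkene. The new bonds are C4-C9 and O5-C3, while C4-N2 and C9-C3 each drops to a single bond. The product `C[C@@H]1[C@@H](CC#N)C(C)(C)ON1C` holds a five-membered ring.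

The forecaster reasoned that the cyano group would pull only weakly from its distance along the chain. It expected the two methyl groups on C3 and the substituents on C4 and C9 to raise the barrier above that of a simple terminal alkene. The forecaster reasoned that exchanging two pi bonds for two sigma bonds in a five-membered ring should release energy. The forecaster assumed that the three substituents should already stabilise the alkene, and that the quaternary carbon in the ring should cost some energy. It concluded that the reaction energy should be clearly negative but short of extreme.

For the energies that follow, here the level is ωB97M-V/def2-TZVP//B3LYP-D3(BJ)/def2-SVP in the gas phase, energies are told in electronic energy and a barrier is measured from the separated molecules, save where something else is named. The calculation finds a barrier that comes to 14.8 kcal/mol in electronic energy above the separated molecules at ωB97M-V/def2-TZVP//B3LYP-D3(BJ)/def2-SVP in the gas phase. The blind forecast of 17.0 kcal/mol for the barrier in electronic energy above the separated molecules at ωB97M-V/def2-TZVP//B3LYP-D3(BJ)/def2-SVP in the gas phase came out 2.2 kcal/mol too high.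

A second starting point is the complex that the two partners form. From there the count yields a barrier that comes to 24.5 kcal/mol in electronic energy above the complex of the two partners at ωB97M-V/def2-TZVP//B3LYP-D3(BJ)/def2-SVP in the gas phase. The distance between the two zeros can also be stated for the level that supplied the geometries. Counted from the complex of the two partners the barrier in electronic energy at B3LYP-D3(BJ)/def2-SVP in the gas phase is 12.7 kcal/mol higher than counted from the separated molecules. Keep basis-set superposition in mind: with a double-zeta basis, partners that sit close use each other's basis functions, so the complex and the saddle point both come out a few kcal/mol too low relative to the separated molecules.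

The next question concerns the method, with the geometries kept fixed. Across the five levels, the barrier in electronic energy above the separated molecules in the gas phase, always with the saddle point and the minima on both sides as optimised at B3LYP-D3(BJ)/def2-SVP, comes to 8.9 kcal/mol at B3LYP-D3(BJ)/def2-SVP, 13.5 kcal/mol at M06-2X/6-311+G(d,p), 11.2 kcal/mol at ωB97X-D/def2-SVP, 17.0 kcal/mol at ωB97X-D/def2-TZVP and 14.8 kcal/mol at ωB97M-V/def2-TZVP. Each level can also be set against the one that supplied the geometries. Here, with B3LYP-D3(BJ)/def2-SVP as the reference, ωB97X-D/def2-SVP//B3LYP-D3(BJ)/def2-SVP gives a barrier, counted from the separated molecules, that is 2.3 kcal/mol higher, in electronic energy in the gas phase. Then, with B3LYP-D3(BJ)/def2-SVP as the reference, M06-2X/6-311+G(d,p)//B3LYP-D3(BJ)/def2-SVP gives a barrier, counted from the separated molecules, that is 4.6 kcal/mol higher, in electronic energy in the gas phase. Then, with B3LYP-D3(BJ)/def2-SVP as the reference, ωB97X-D/def2-TZVP//B3LYP-D3(BJ)/def2-SVP gives a barrier, counted from the separated molecules, that is 8.1 kcal/mol higher, in electronic energy in the gas phase.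

The step leads to the ring. The path ends with a -21.2 kcal/mol reaction energy in electronic energy between the minima at the two ends of the path at ωB97M-V/def2-TZVP//B3LYP-D3(BJ)/def2-SVP in the gas phase. The geometry's own level gives a -14.2 kcal/mol reaction energy in electronic energy between the minima at the two ends of the path at B3LYP-D3(BJ)/def2-SVP in the gas phase. The separate molecules show a -34.9 kcal/mol reaction energy in electronic energy between the separate, relaxed molecules of the two sides at ωB97M-V/def2-TZVP//B3LYP-D3(BJ)/def2-SVP in the gas phase. On the energy of the whole step, the blind forecast of -24.0 kcal/mol for the reaction energy in electronic energy between the separate, relaxed molecules of the two sides at ωB97M-V/def2-TZVP//B3LYP-D3(BJ)/def2-SVP in the gas phase came out 10.9 kcal/mol too high.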